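`O=[N+]([O-])c1ccc([C:4]#[CH:9])cc1.C[S:7][OH:8]`

Start with what you can read off the drawing. One partner is an alkyne: C4 carries a benzene ring with a nitro group para to the alkyne, and C9, at the other end of the triple bond, carries a single hydrogen. The other partner has S7 in the middle, with a methyl group on one side and O8 on the other, and O8 holds H8. Here is the step as drawn: `O=[N+]([O-])c1ccc([C:4]#[CH:9])cc1.C[S:7][OH:8]>>C[S@@:7](/[CH:9]=[CH:4]/c1ccc([N+](=O)[O-])cc1)=[O:8]`. As drawn, from left to right, this step is a syn addition of a sulfenic acid to an alkyne over five centres, giving the vinyl sulfoxide. Which bonds change? C4-H8 forms, C9-S7 forms, and O8-H8 breaks. H8 moves from O8 to C4, the carbon bearing the ring, and S7 ends up on C9, the terminal carbon.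

Now, how high is the barrier of this step? You will meet one saddle point quoted with several numbers, all of them correct, so which number do you mean? What changes when the kind of energy changes, and what when the method or the surrounding medium changes?

Fix the ground first. Energies are given in electronic energy at ωB97M-V/def2-TZVP//B3LYP-D3(BJ)/def2-SVP in the gas phase, unless something else is named, and a barrier is counted from the separated molecules. On that basis the step has a barrier above the separated molecules, in electronic energy at ωB97M-V/def2-TZVP//B3LYP-D3(BJ)/def2-SVP in the gas phase that comes to 13.0 kcal/mol. Put in the zero-point energy and you have a barrier above the separated molecules, in electronic energy with zero-point energy at ωB97M-V/def2-TZVP//B3LYP-D3(BJ)/def2-SVP in the gas phase that comes to 12.4 kcal/mol. Next comes a barrier above the separated molecules, in enthalpy at ωB97M-V/def2-TZVP//B3LYP-D3(BJ)/def2-SVP in the gas phase that comes to 11.8 kcal/mol.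

Now take the quantity that goes into a rate expression: it compares the saddle point with the starting molecules in their standard state, thermal terms included. The calculation places the step at a barrier above the separated molecules, in free energy (harmonic, 1 atm) at ωB97M-V/def2-TZVP//B3LYP-D3(BJ)/def2-SVP in the gas phase that comes to 23.8 kcal/mol. Change the treatment of the low modes and you have a barrier above the separated molecules, in free energy (low modes after Grimme, 1 atm) at ωB97M-V/def2-TZVP//B3LYP-D3(BJ)/def2-SVP in the gas phase that comes to 24.9 kcal/mol. And the standard state? Switching it turns the first of these figures into a barrier above the separated molecules, in free energy (harmonic, 1 M) at ωB97M-V/def2-TZVP//B3LYP-D3(BJ)/def2-SVP in the gas phase that comes to 21.9 kcal/mol. The second figure becomes a barrier above the separated molecules, in free energy (low modes after Grimme, 1 M) at ωB97M-V/def2-TZVP//B3LYP-D3(BJ)/def2-SVP in the gas phase that comes to 23.1 kcal/mol.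

Now hold the geometries still and change the method. One set of structures, the saddle point and the minima on both sides as optimised at B3LYP-D3(BJ)/def2-SVP, gives a barrier in electronic energy above the separated molecules in the gas phase of 8.5 kcal/mol at B3LYP-D3(BJ)/def2-SVP, 15.8 kcal/mol at M06-2X/6-311+G(d,p), 13.4 kcal/mol at M06-2X/def2-TZVP and 13.0 kcal/mol at ωB97M-V/def2-TZVP. What does that mean against the geometry's own level? Going from B3LYP-D3(BJ)/def2-SVP to M06-2X/6-311+G(d,p)//B3LYP-D3(BJ)/def2-SVP, in electronic energy in the gas phase, raises the barrier, counted from the separated molecules, by 7.3 kcal/mol. Likewise, going from B3LYP-D3(BJ)/def2-SVP to M06-2X/def2-TZVP//B3LYP-D3(BJ)/def2-SVP, in electronic energy in the gas phase, raises the barrier, counted from the separated molecules, by 4.9 kcal/mol.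

One question remains: what does a surrounding continuum do? At B3LYP-D3(BJ)/def2-SVP, in electronic energy, a conductor-like polarizable continuum model of acetonitrile in place of the gas phase raises the barrier, counted from the separated molecules, by 1.4 kcal/mol, and at B3LYP-D3(BJ)/def2-SVP, in electronic energy, the SMD (solvation model based on density) continuum model of acetonitrile in place of the gas phase raises the barrier, counted from the separated molecules, by 1.2 kcal/mol. The other medium comes next. At B3LYP-D3(BJ)/def2-SVP, in electronic energy, a conductor-like polarizable continuum model of toluene in place of the gas phase moves the barrier, counted from the separated molecules, by 0.9 kcal/mol, which counts as about the same, and at B3LYP-D3(BJ)/def2-SVP, in electronic energy, the SMD (solvation model based on density) continuum model of toluene in place of the gas phase moves the barrier, counted from the separated molecules, by 0.6 kcal/mol, which counts as about the same.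

Where does the step lead? The step ends in a -25.6 kcal/mol reaction energy between the minima at the two ends of the path, in electronic energy at ωB97M-V/def2-TZVP//B3LYP-D3(BJ)/def2-SVP in the gas phase. The same path has a -17.2 kcal/mol reaction energy between the minima at the two ends of the path, in electronic energy at B3LYP-D3(BJ)/def2-SVP in the gas phase.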